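Which groups sit on the reacting atoms in `CO[C:5]1=[CH:6][CH:9]=[CH:4]C1.N#C[C:1]#[CH:3]>>CO[C@@:5]12C[C@@H:4]([CH:9]=[CH:6]1)[CH:3]=[C:1]2C#N`? As drawn, from left to right, this step is a Diels-Alder reaction with an alkyne as the dienophile. A methoxy group stands on C5, one end of the diene, and C4, the other end, bears a hydrogen. A ring methylene group lies next to both ends, bonded to C4 and to C5. On the alkyne, C1 carries a cyano group and C3 a hydrogen.

What are the molecules on each side? The left side holds a methoxy-substituted cyclopentadiene, a ring of five carbons made up of C5, C6, C9, C4 and the methylene carbon, with C5-C6 and C9-C4 drawn as double bonds. Beside it stands cyanoacetylene. The right side holds one molecule, a norbornadiene: C5 and C4 are its bridgeheads, linked by the methylene carbon, by C6 and C9, and by C1 and C3.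

Which bonds are new, and which are gone? C5-C1 forms and C4-C3 forms, two new bonds that close a six-membered ring of C5, C6, C9, C4, C3 and C1. No bond breaks. C5-C6 drops to a single bond, and C9-C4 drops to a single bond. C6-C9 rises to a double bond. The triple bond C1-C3 drops to a double bond.

Both levels are run on one set of geometries, from B3LYP-D3(BJ)/def2-SVP; electronic energies in the gas phase are used throughout; a reaction energy is the difference between the separate, relaxed molecules of the two sides. At B3LYP-D3(BJ)/def2-SVP this step's reaction energy is -34.4 kcal/mol; at B3LYP-D3(BJ)/def2-TZVP it is -28.8 kcal/mol; the shift is +5.6 kcal/mol. Within the class, over 121 counted steps, shifts run from +4.9 kcal/mol to +8.3 kcal/mol in eight cases of ten, with a median of +5.7 kcal/mol; this step is among those counted and lies inside that span. For a further step of this class, add 5.7 kcal/mol to the value at B3LYP-D3(BJ)/def2-SVP, and the result estimates that step's reaction energy at B3LYP-D3(BJ)/def2-TZVP; 2.6 kcal/mol is the margin (how far that span reaches from its median); the margin tells how well the one level can stand in for the other in this class, not how accurate either is. This step by the rule: -34.4 kcal/mol plus 5.7 kcal/mol comes to -28.7 kcal/mol, against -28.8 kcal/mol at B3LYP-D3(BJ)/def2-TZVP, a gap of 0.1 kcal/mol, inside the margin.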